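A chemist starts with what is attached where, so here is the reaction as drawn: `C[Si](C)(C)/[CH:2]=[CH:4]/[CH:5]=[CH2:1].N#C[C:9]#[CH:3]>>C[Si](C)(C)[C@H:2]1[CH:4]=[CH:5][CH2:1][C:9](C#N)=[CH:3]1`. The trimethylsilyl group sits directly on C2, one end of the four-carbon chain, and the other end, C1, is a plain methylene. On the other partner the cyano group sits directly on C9, and C3 carries a hydrogen. Each end of the chain therefore meets one end of the triple bond, with the silyl-bearing carbon joining the carbon that carries the hydrogen.

As drawn, from left to right, this step is a Diels-Alder reaction with an alkyne as the dienophile.

Two bonds form, C1-C9 and C2-C3, and a ring of six carbons closes through C2, C4, C5, C1, C9 and C3. In the product C5-C4 rises to a double bond, while C1-C5 and C4-C2 each drop to a single bond. C9-C3, drawn triple in the reactant, stands as a double bond in the ring.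

The saddle point and the minima on both sides were optimised at B3LYP-D3(BJ)/def2-SVP, and at the saddle point the reacting atoms form a ring of six atoms. Every other level here is a single point on those geometries. How high is the barrier, and how much does the figure change with the level at which it is read?

Unless something else is named, barriers are counted from the separated molecules and given in electronic energy, in the gas phase, at B3LYP-D3(BJ)/def2-SVP. The calculation gives a barrier of 13.6 kcal/mol above the separated molecules, in electronic energy at B3LYP-D3(BJ)/def2-SVP in the gas phase. The first single point keeps the functional and changes the basis set, and it comes to a barrier of 16.0 kcal/mol above the separated molecules, in electronic energy at B3LYP-D3(BJ)/def2-TZVP//B3LYP-D3(BJ)/def2-SVP in the gas phase. The second changes the functional as well, and it comes to a barrier of 19.5 kcal/mol above the separated molecules, in electronic energy at ωB97X-D/6-311+G(d,p)//B3LYP-D3(BJ)/def2-SVP in the gas phase. Another basis set with that second functional brings a barrier of 20.5 kcal/mol above the separated molecules, in electronic energy at ωB97X-D/def2-TZVP//B3LYP-D3(BJ)/def2-SVP in the gas phase.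

What about the two ends of the step, the starting materials and the ring? The geometry's own level has a -69.7 kcal/mol reaction energy between the separate, relaxed molecules of the two sides, in electronic energy at B3LYP-D3(BJ)/def2-SVP in the gas phase. The first single point has a -63.1 kcal/mol reaction energy between the separate, relaxed molecules of the two sides, in electronic energy at B3LYP-D3(BJ)/def2-TZVP//B3LYP-D3(BJ)/def2-SVP in the gas phase. The second has a -71.0 kcal/mol reaction energy between the separate, relaxed molecules of the two sides, in electronic energy at ωB97X-D/6-311+G(d,p)//B3LYP-D3(BJ)/def2-SVP in the gas phase. The third has a -69.9 kcal/mol reaction energy between the separate, relaxed molecules of the two sides, in electronic energy at ωB97X-D/def2-TZVP//B3LYP-D3(BJ)/def2-SVP in the gas phase.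

Back to the barrier, with each single point set against the level of the geometry. For the first, going from B3LYP-D3(BJ)/def2-SVP to B3LYP-D3(BJ)/def2-TZVP//B3LYP-D3(BJ)/def2-SVP, in electronic energy in the gas phase, raises the barrier, counted from the separated molecules, by 2.4 kcal/mol. For the second, going from B3LYP-D3(BJ)/def2-SVP to ωB97X-D/6-311+G(d,p)//B3LYP-D3(BJ)/def2-SVP, in electronic energy in the gas phase, raises the barrier, counted from the separated molecules, by 5.9 kcal/mol. And for the third, going from B3LYP-D3(BJ)/def2-SVP to ωB97X-D/def2-TZVP//B3LYP-D3(BJ)/def2-SVP, in electronic energy in the gas phase, raises the barrier, counted from the separated molecules, by 6.9 kcal/mol.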